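`CC(=O)[CH:1]=[N+:3]=[N-:9].COC[C:5]#[CH:8]>>COC[C:5]1=[CH:8][C@H:1](C(C)=O)[N:3]=[N:9]1`

`[CH2:1]=[N+:3]=[N-:9].COC[C:5]#[CH:8]>>COC[C:5]1=[CH:8][CH2:1][N:3]=[N:9]1`

The pair shown is made of two reactions of a single class: each time, from left to right as drawn, a 1,3-dipolar cycloaddition of a diazo compound to an alkyne.

One group is changed between the two reactions: C1 of the diazo compound bears an acetyl group in the acetyl member and a hydrogen in the hydrogen member, beside a hydrogen that both share. On the left-hand side of each reaction stand two separate molecules. One is the diazo compound, a chain C1, N3, N9 with a positive charge drawn on N3 and a negative charge on N9. The other is the alkyne, with its triple bond between C5 and C8, a methoxymethyl group on C5 and a hydrogen on C8. On the right-hand side stands one molecule, a ring of five atoms: C1, C8, C5, N9 and N3, with the formal charges gone. For both members the same changes apply. The bonds C1-C8 and N9-C5 are new. C1-N3 drops to a single bond, and C8-C5, a triple bond on the left-hand side, is a double bond on the right-hand side. The changed group stands directly on C1, an atom whose bonds change, on both sides of the reaction: on the left-hand side at the carbon end of the diazo chain, on the right-hand side on the ring carbon between N3 and C8. In the acetyl member that carbon is drawn as a stereocentre.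

What is compared throughout is the electronic reaction energy in the gas phase; one definition serves both members: right-hand side less left-hand side, taken between the separate, relaxed molecules of the two sides; lower means further towards the negative; at 1.0 kcal/mol or less apart, two reaction energies are too close to call; reactants and products keep the structures optimised at B3LYP-D3(BJ)/def2-SVP, at whichever level their energy is computed.

At B3LYP-D3(BJ)/def2-SVP, -47.9 kcal/mol is computed as the reaction energy of the acetyl member, -56.9 kcal/mol as that of the hydrogen member, so that the hydrogen member lies 9.0 kcal/mol lower.

The acetyl member's reaction energy at ωB97M-V/def2-TZVP amounts to -50.2 kcal/mol, the hydrogen member's to -58.9 kcal/mol: the hydrogen member is lower in reaction energy by 8.7 kcal/mol.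

On paper, the hydrogen member's reaction forwards and the acetyl member's backwards add up to an exchange, whose energy is the hydrogen member's reaction energy less the acetyl member's.

From B3LYP-D3(BJ)/def2-SVP to ωB97M-V/def2-TZVP, -2.3 kcal/mol is the shift of the acetyl member's reaction energy and -2.0 kcal/mol that of the hydrogen member's; the difference between the two changes by 0.3 kcal/mol, from -9.0 kcal/mol to -8.7 kcal/mol.

For this class the count runs over 566 pairs, which draw on 491 reactions: signs aside, the median is 2.5 kcal/mol for a reaction energy's shift and 0.5 kcal/mol for a difference's change, and 1.4 kcal/mol bounds the change in eight pairs out of ten; a lower member can be named at B3LYP-D3(BJ)/def2-SVP in 448 pairs: at ωB97M-V/def2-TZVP the same member is lower in 405, the other in 11, and the call is too close in 32; this pair is one of the pairs counted for the class.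

On a further pair from this class, the difference at B3LYP-D3(BJ)/def2-SVP serves as the estimate at ωB97M-V/def2-TZVP, to within 1.4 kcal/mol eight times out of ten; the ranking is kept in 405 of 448 ranked pairs; one reaction energy alone shifts by 2.5 kcal/mol in the median, at least double the 0.5 kcal/mol of a difference; the counts compare one setting with the other and give no verdict on either level.

For this pair the rule is off by 0.3 kcal/mol, a miss within the 1.4 kcal/mol that covers eight pairs in ten; the ranking is the same both times: the hydrogen member lies lower at B3LYP-D3(BJ)/def2-SVP and at ωB97M-V/def2-TZVP.

How often such an estimate holds was counted on some computed cases of the class; for further cases it may hold less often.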